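What has to be made and broken in `CN(C)C(=O)c1ccc(-[c:2]2[n:8][n:9][n:4](C)[n:5]2)o1>>CN(C)C(=O)c1ccc([C:2]#[N+:5][N-:4]C)o1.[N:8]#[N:9]`, and what do two kinds of calculation give for its barrier?

Two bonds have to break, C2-N8 and N4-N9, and no pair of atoms has to be joined that is not joined already. As drawn, from left to right, this step is a loss of dinitrogen from a 2,5-disubstituted tetrazole to a nitrile imine.

The reactant holds a five-membered ring of one carbon and four nitrogens: C2, N8, N9, N4 and N5 stand in that order round the ring, and N5 closes back onto C2. C2 is the ring's only carbon. It carries a furan ring through a carbon next to the furan oxygen, and the other carbon next to that oxygen carries the dimethylamide group, which is bonded to none of the reacting atoms. N4 carries a methyl group. N8, N9 and N5 carry no substituent. Read round the ring, the two bonds to break lie on either side of the pair N8 and N9: C2-N8 on one side, N4-N9 on the other. That pair leaves as a unit, free dinitrogen, and N9-N8 is a triple bond in it. The tetrazole ring is gone, and what remains is an open chain of C2, N5 and N4. In it C2-N5 is a triple bond, N5 bears a formal positive charge, and N4 bears a formal negative charge beside its methyl group. C2 still holds the furan ring. The charges on N5 and N4 cancel within the chain, which is neutral overall.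

The geometries come from B3LYP-D3(BJ)/def2-SVP; the barriers, electronic energies in the gas phase, count from the minimum at the reactant end of the path. From M06-2X/def2-TZVP to ωB97M-V/def2-TZVP this step's barrier goes from 51.1 kcal/mol to 52.0 kcal/mol: by +0.9 kcal/mol. Eight of ten of the 60 steps of its class computed alike show a move between +0.9 kcal/mol and +1.5 kcal/mol, with a median of +1.3 kcal/mol: this step lies at the lower edge of that span. The barrier at M06-2X/def2-TZVP with the class's median added came within 0.4 kcal/mol of the barrier at ωB97M-V/def2-TZVP in eight of ten or more of these steps: allow for as much on a next step of the class. For this step too the sum came within the allowance: 52.4 kcal/mol, 0.4 kcal/mol from its barrier at ωB97M-V/def2-TZVP; taken as it is, the barrier at M06-2X/def2-TZVP misses that at ωB97M-V/def2-TZVP by 0.9 kcal/mol; this step is itself among the 60 steps counted.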